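The bonds to make and break in `COC(OC)[C:9](=[O:7])[CH2:3][Si:5](C)(C)C>>COC(OC)[C:9]([O:7][Si:5](C)(C)C)=[CH2:3]`: Si5-O7 has to be made, and Si5-C3 has to be broken. The step drawn here, read from left to right, is a 1,3-shift of a silyl group from carbon to oxygen.

Notes to self, left side first: this is a ketone. C9 is the carbonyl carbon, double-bonded to O7, and it has two carbon neighbours. One is C3, a methylene carbon. The other is an unlabelled carbon with one hydrogen and two methoxy groups on it, an acetal carbon. C3 carries Si5 next to its two hydrogens and C9. Si5 is a silicon with three methyl groups, and its fourth bond goes to C3. Neither side carries a formal charge.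

Right side: a silyl enol ether. Si5 is now bonded to O7. C9-O7 drops to a single bond, so O7 has two single-bonded neighbours, C9 and Si5. C3-C9 rises to a double bond. C3 is a terminal methylene at the end of that double bond, with no silicon on it.

Electronic energies in the gas phase are used throughout; each reaction energy is taken between the reactant and the product, each at its lowest located minimum; the two levels differ in how the energy is computed, not in the structures: the geometries are those of B3LYP-D3(BJ)/def2-SVP. For this step the calculation gives a reaction energy of -13.1 kcal/mol at M06-2X/def2-TZVP and of -9.8 kcal/mol at ωB97M-V/def2-TZVP: the reaction energy shifts by +3.3 kcal/mol. In this class, with 203 steps counted, the median shift is +2.9 kcal/mol, with eight of ten between +2.5 kcal/mol and +3.4 kcal/mol; among those counted, this step lies inside that span. On a further step of the class, the reaction energy at ωB97M-V/def2-TZVP is estimated as the one at M06-2X/def2-TZVP plus 2.9 kcal/mol, give or take 0.5 kcal/mol, that span's farthest reach from its median; the margin is on the shift between the two levels alone, not on how accurate either level is. For this step the rule yields -13.1 kcal/mol plus 2.9 kcal/mol, that is -10.2 kcal/mol; the calculation at ωB97M-V/def2-TZVP has -9.8 kcal/mol; the difference, 0.4 kcal/mol, is inside the margin.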